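The drawing `O=c1o[cH:3][cH:6][cH:2][cH:5]1.C[C:9](C1CC1)=[CH2:1]>>C[C@:9]1(C2CC2)[C@@H:5]2C(=O)O[C@@H:3]([CH:6]=[CH:2]2)[CH2:1]1` places a carbonyl carbon next to C5 and the ring oxygen next to C3, while C9 carries a methyl group and a cyclopropyl group and C1 is a methylene end. The step drawn here, read from left to right, is a Diels-Alder reaction of a 2-pyrone with an alkene. The left side holds two molecules. The pyrone is a six-membered ring of five carbons and one oxygen, in which C3, C6, C2 and C5 are four consecutive carbons, each bearing one hydrogen. Written with localised bonds, this ring has double bonds at C6-C3 and C5-C2. The alkene has its double bond at C9-C1. The right side holds a single molecule, a bridged ester. Two bonds form: C5-C9 and C3-C1. C6-C3 drops to a single bond, C5-C2 drops to a single bond, and C9-C1 drops to a single bond, whereas C2-C6 rises to a double bond. No bond between any two atoms is gone. C3 and C5 are linked by three bridges of two atoms each: C6 and C2, C1 and C9, and the ring oxygen with the carbonyl carbon. C9 has four carbon neighbours: the methyl carbon, a cyclopropyl carbon, C1 and C5. C3, C5 and C9 are drawn as stereocentres. By reaction energy is meant the difference between the separate, relaxed molecules of the two sides; one set of geometries, optimised at B3LYP-D3(BJ)/def2-SVP, serves both levels; electronic energies in the gas phase are used throughout. For this step the calculation gives a reaction energy of -23.5 kcal/mol at B3LYP-D3(BJ)/def2-SVP and of -16.7 kcal/mol at B3LYP-D3(BJ)/def2-TZVP, a shift of +6.8 kcal/mol. In this class, with 317 steps counted, shifts run from +6.2 kcal/mol to +8.4 kcal/mol in eight cases of ten, with a median of +7.0 kcal/mol; this step, one of those counted, lies inside that span. For a further step in this class, add 7.0 kcal/mol to the value at B3LYP-D3(BJ)/def2-SVP, and the result estimates its reaction energy at B3LYP-D3(BJ)/def2-TZVP, usually to within 1.4 kcal/mol, as far as that span reaches from the median; that margin is on the change of level alone. Worked on this step, -23.5 kcal/mol plus 7.0 kcal/mol makes -16.5 kcal/mol; the value computed at B3LYP-D3(BJ)/def2-TZVP is -16.7 kcal/mol; the difference, 0.2 kcal/mol, is inside the margin.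

How often such an estimate holds was counted on some computed cases of the class; for further cases it may hold less often.

For steps of this kind the more reliable ωB97M-V/def2-TZVP puts the reaction energy about 12 kcal/mol lower than B3LYP-D3(BJ)/def2-TZVP does, which would make it about -29 kcal/mol for this step.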